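Swap the (methoxycarbonyl)methyl group on one alkene carbon for a cyclobutyl group: what becomes of the barrier to this ring closure? Start with the two reactions as drawn, `C[N+:3](=[CH2:8])[CH2-:5].COC(=O)C[C:9](C)=[CH2:4]>>COC(=O)C[C@:9]1(C)[CH2:5][N:3](C)[CH2:8][CH2:4]1` and `C[N+:3](=[CH2:8])[CH2-:5].C[C:9](C1CCC1)=[CH2:4]>>C[N:3]1[CH2:8][CH2:4][C@:9](C)(C2CCC2)[CH2:5]1`. The dipole `[CH2:8]=[N+:3]([CH2-:5])C` is common to both, with two carbon ends, C5 and C8, on N3. The alkene brings a bare methylene end, C4, and a substituted end, C9, which carries a methyl group and the group we vary. In `[CH2:4]=[C:9](C)CC(=O)OC` that group is a methylene bearing a methyl ester; in `[CH2:4]=[C:9](C)C1CCC1` it is a ring of four carbons. Two bonds form, C8-C4 and C5-C9. C4-C9 drops to a single bond and C8-N3 drops to a single bond.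

The varied group sits directly on C9, an atom that gains a bond. Does the swap show up in the barrier? Does it touch C5-C9, the bond at the changed carbon, and does C8-C4, at the other end of the alkene, feel it at all?

Here the level is ωB97M-V/def2-TZVP//B3LYP-D3(BJ)/def2-SVP in the gas phase, energies are told in electronic energy and a barrier is measured from the separated molecules, save where something else is named. In the calculation, from the (methoxycarbonyl)methyl member to the cyclobutyl member the barrier in electronic energy above the separated molecules at ωB97M-V/def2-TZVP//B3LYP-D3(BJ)/def2-SVP in the gas phase goes up by 1.3 kcal/mol, from 0.8 kcal/mol to 2.1 kcal/mol.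

Now to the two transition states, taken bond by bond. In each computed structure the reacting atoms form a ring of five atoms, and the shape is endo, with methyl as the reference group. By bond order is meant the Wiberg bond order in the IAO basis, at B3LYP-D3(BJ)/def2-SVP. Begin at the changed carbon with C5-C9, then look across at C8-C4: how far has each come? At the transition state of the (methoxycarbonyl)methyl member, C8-C4 and C5-C9 are about equally far along, and at the transition state of the cyclobutyl member, C8-C4 and C5-C9 are about equally far along. Along the path, the transition state is early in both members. Set side by side, the two members are about the same in the mean share of their change in bond order that the two forming bonds have made, the share of its change in bond order that C8-C4 has made, the share of its change in bond order that C5-C9 has made and the synchronicity, all at the transition state.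

Where does the step end? The products are `COC(=O)C[C@@:9]1(C)[CH2:4][CH2:8][N:3](C)[CH2:5]1` and `C[N:3]1[CH2:8][CH2:4][C@:9](C)(C2CCC2)[CH2:5]1`, each a ring of four carbons and one nitrogen, with C9 now bonded to four carbons. For the overall step, the reaction energy in electronic energy between the separate, relaxed molecules of the two sides at ωB97M-V/def2-TZVP//B3LYP-D3(BJ)/def2-SVP in the gas phase for the cyclobutyl member, -72.5 kcal/mol, is higher than that for the (methoxycarbonyl)methyl member, -75.2 kcal/mol.

How far does the barrier effect hang on the method? In the calculation that produced the geometries, the barrier in electronic energy above the separated molecules at B3LYP-D3(BJ)/def2-SVP in the gas phase for the cyclobutyl member, -1.3 kcal/mol, is higher than that for the (methoxycarbonyl)methyl member, -2.5 kcal/mol.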